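I start with the ring of six reacting atoms at the saddle point, and I write the reaction down to see it: `[H]/N=C(\N)[C:7](O)=[O:5].O[CH2:2][CH2:3][NH2:1]>>[H]/N=C(\N)[C:7](O)([OH:5])[CH2:2]O.[NH:1]=[CH2:3]`. Going round, I read C7, C2, C3, N1, H1, O5, and back to C7.

Now the partners. `[H]/N=C(\N)[C:7](=[O:5])O` carries C7 as the carbon of its acid group, double-bonded to O5. `[NH2:1][CH2:3][CH2:2]O` has a chain running from C2, which bears the hydroxyl group, through C3 to N1, and H1 sits on N1. On the right stand `[H]/N=C(\N)C(O)(O)CO` and `C=N`.

I go through the bonds one by one. C2-C7 forms. H1-O5 forms. C2-C3 breaks. N1-H1 breaks. C3-N1 rises to a double bond. C7-O5 drops to a single bond. That makes two new bonds, two lost bonds and two changes of order, all in the same step. C2 carries its hydroxyl group over to C7, and H1 crosses from N1 to O5.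

Now the structures behind the energies. The saddle point and the minima on both sides were optimised at B3LYP-D3(BJ)/def2-SVP, in gas phase. Every other level is a single point on those structures.

So the questions are open. What does a change of level do to the barrier of this one saddle point? Which way does each shift go, and by how much? How high is the barrier at each level? And what is the reaction energy at each? Energies are given in electronic energy at B3LYP-D3(BJ)/def2-SVP in the gas phase, unless something else is named, and a barrier is counted from the separated molecules.

I take the shifts now, one name at a time. The dispersion term is the part of the name I settle straight away: at B3LYP-D3(BJ)/def2-SVP, in electronic energy, the D3(BJ) dispersion term lowers the barrier, counted from the separated molecules, by 8.5 kcal/mol. Next I swap the whole name for another one: in electronic energy in the gas phase, the change from B3LYP-D3(BJ)/def2-SVP to M06-2X/def2-TZVP//B3LYP-D3(BJ)/def2-SVP raises the barrier, counted from the separated molecules, by 11.8 kcal/mol. One name remains: in electronic energy in the gas phase, the change from B3LYP-D3(BJ)/def2-SVP to ωB97M-V/def2-TZVP//B3LYP-D3(BJ)/def2-SVP raises the barrier, counted from the separated molecules, by 13.8 kcal/mol.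

With the shifts settled, I commit to the barriers, in the same order. The saddle point carries a barrier of 68.4 kcal/mol in electronic energy above the separated molecules at B3LYP-D3(BJ)/def2-SVP in the gas phase. Next on my list comes a barrier of 76.8 kcal/mol in electronic energy above the separated molecules at B3LYP/def2-SVP//B3LYP-D3(BJ)/def2-SVP in the gas phase. The third entry is a barrier of 80.2 kcal/mol in electronic energy above the separated molecules at M06-2X/def2-TZVP//B3LYP-D3(BJ)/def2-SVP in the gas phase. The list closes with a barrier of 82.2 kcal/mol in electronic energy above the separated molecules at ωB97M-V/def2-TZVP//B3LYP-D3(BJ)/def2-SVP in the gas phase.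

Now I set the saddle point aside and look only at the two ends of the step. I keep the same order of names. The calculation puts down a reaction energy in electronic energy between the separate, relaxed molecules of the two sides at B3LYP-D3(BJ)/def2-SVP in the gas phase that comes to 23.8 kcal/mol. Next I write a reaction energy in electronic energy between the separate, relaxed molecules of the two sides at B3LYP/def2-SVP//B3LYP-D3(BJ)/def2-SVP in the gas phase that comes to 25.7 kcal/mol. The third entry is a reaction energy in electronic energy between the separate, relaxed molecules of the two sides at M06-2X/def2-TZVP//B3LYP-D3(BJ)/def2-SVP in the gas phase that comes to 21.7 kcal/mol. The last entry is a reaction energy in electronic energy between the separate, relaxed molecules of the two sides at ωB97M-V/def2-TZVP//B3LYP-D3(BJ)/def2-SVP in the gas phase that comes to 22.4 kcal/mol.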